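Let us begin with the bonds in `FC(F)(F)C(F)(F)[C:5](/[CH:9]=[CH:2]/COC[CH:1]=[CH2:7])=[CH2:4]>>FC(F)(F)C(F)(F)[C:5]1=[CH:9][C@@H:2]2COC[C@H:1]2[CH2:7][CH2:4]1`: two new bonds have to be made, C2-C1 and C4-C7. No pair of bonded atoms comes apart. C9-C5 rises to a double bond, and C2-C9, C5-C4 and C1-C7 each drop to a single bond. C5 carries the pentafluoroethyl group, and C2 reaches C1 through a chain of methylene, oxygen and methylene. The drawn product has a six-membered all-carbon ring fused to a five-membered ring containing the oxygen.

As drawn, from left to right, this step is an intramolecular Diels-Alder reaction.

At the saddle point the ring fusion is trans. We have three questions on the board. How high is that saddle point above the reactant? How does the number move as we pass from one kind of energy to the next? And how does it move when we keep the geometries and change the level?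

Let us fix our terms. What follows is electronic energy at ωB97M-V/def2-TZVP on geometries from B3LYP-D3(BJ)/def2-SVP in the gas phase, with each barrier counted from the reactant at its lowest located minimum, wherever nothing else is named. The calculation gives a 22.4 kcal/mol barrier in electronic energy above the reactant at its lowest located minimum at ωB97M-V/def2-TZVP//B3LYP-D3(BJ)/def2-SVP in the gas phase for this step.

Now we go through the kinds of energy, one at a time. With zero-point energy included, the step has a 23.2 kcal/mol barrier in electronic energy with zero-point energy above the reactant at its lowest located minimum at ωB97M-V/def2-TZVP//B3LYP-D3(BJ)/def2-SVP in the gas phase. Enthalpy comes next, with a 21.9 kcal/mol barrier in enthalpy above the reactant at its lowest located minimum at ωB97M-V/def2-TZVP//B3LYP-D3(BJ)/def2-SVP in the gas phase. For free energy, the calculation has a 26.0 kcal/mol barrier in free energy (harmonic, 1 atm) above the reactant at its lowest located minimum at ωB97M-V/def2-TZVP//B3LYP-D3(BJ)/def2-SVP in the gas phase. Treating the low modes after Grimme, we write a 25.1 kcal/mol barrier in free energy (low modes after Grimme, 1 atm) above the reactant at its lowest located minimum at ωB97M-V/def2-TZVP//B3LYP-D3(BJ)/def2-SVP in the gas phase. The standard state is the reference concentration of dissolved species, the fixed amount per volume at which each free energy is counted. On that footing, the harmonic treatment has a 26.0 kcal/mol barrier in free energy (harmonic, 1 M) above the reactant at its lowest located minimum at ωB97M-V/def2-TZVP//B3LYP-D3(BJ)/def2-SVP in the gas phase. The treatment after Grimme has a 25.1 kcal/mol barrier in free energy (low modes after Grimme, 1 M) above the reactant at its lowest located minimum at ωB97M-V/def2-TZVP//B3LYP-D3(BJ)/def2-SVP in the gas phase.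

Now the level of theory, on the same geometries. With the saddle point and the minima on both sides kept as optimised at B3LYP-D3(BJ)/def2-SVP, the barrier in electronic energy above the reactant at its lowest located minimum in the gas phase comes to 18.0 kcal/mol at B3LYP-D3(BJ)/def2-SVP, 23.7 kcal/mol at B3LYP/6-31G(d), 22.4 kcal/mol at M06-2X/def2-TZVP, 21.4 kcal/mol at ωB97X-D/def2-SVP and 22.4 kcal/mol at ωB97M-V/def2-TZVP. Three of these levels can also be set beside the geometry's own level. On the first line of the board, set against B3LYP-D3(BJ)/def2-SVP, B3LYP/6-31G(d)//B3LYP-D3(BJ)/def2-SVP raises the barrier, counted from the reactant at its lowest located minimum, by 5.7 kcal/mol; both barriers are in electronic energy in the gas phase. On the second line, set against B3LYP-D3(BJ)/def2-SVP, M06-2X/def2-TZVP//B3LYP-D3(BJ)/def2-SVP raises the barrier, counted from the reactant at its lowest located minimum, by 4.4 kcal/mol; both barriers are in electronic energy in the gas phase. On the third, set against B3LYP-D3(BJ)/def2-SVP, ωB97X-D/def2-SVP//B3LYP-D3(BJ)/def2-SVP raises the barrier, counted from the reactant at its lowest located minimum, by 3.4 kcal/mol; both barriers are in electronic energy in the gas phase.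

Where does the step lead? The step has a reaction energy that comes to -42.5 kcal/mol in electronic energy between the minima at the two ends of the path at ωB97M-V/def2-TZVP//B3LYP-D3(BJ)/def2-SVP in the gas phase. The path shows a reaction energy that comes to -39.4 kcal/mol in electronic energy between the minima at the two ends of the path at B3LYP-D3(BJ)/def2-SVP in the gas phase.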